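`CS/[CH:1]=[CH:2]/[CH:6]=[CH2:9].C1COC([CH:4]=[O:8])O1`

Every member starts from the same diene, `CS/[CH:1]=[CH:2]/[CH:6]=[CH2:9]`, in which the methylthio group sits on C1 and C9 is a bare methylene end. The partner is an aldehyde: its carbonyl carbon C4 bears the group that varies, and its oxygen O8 carries nothing else. The 1,3-dioxolan-2-yl member, drawn with its labels, is `CS/[CH:1]=[CH:2]/[CH:6]=[CH2:9].C1COC([CH:4]=[O:8])O1>>CS[C@@H:1]1[CH:2]=[CH:6][CH2:9][O:8][C@H:4]1C1OCCO1`. In each member C1-C4 forms and C9-O8 forms, so the reacting atoms C1, C2, C6, C9, O8 and C4 close a ring of six atoms. In the drawn product C2-C6 rises to a double bond, while C1-C2, C6-C9 and C4-O8 each drop to a single bond. The methylthio group and the varied group end up on the neighbouring ring atoms C1 and C4.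

The group on C4 is joined through a carbon in all five members, and the members fall into three sets by what that carbon bears. In `O=CC1OCCO1` and `O=CC(F)F` it bears two atoms other than carbon and hydrogen: the two ring oxygens of the 1,3-dioxolan-2-yl group and the two fluorines of the difluoromethyl group. In `CC(=O)OCC=O` it is a methylene carrying one oxygen, the ester oxygen of the acetoxymethyl group. In `O=CC1CCC1` and `CCCC=O` it bears carbon and hydrogen alone, as a ring carbon of the cyclobutyl group and as the first methylene of the propyl chain.

The forecaster reasoned that the barrier would depend mainly on how electron-poor the carbonyl was, and that anything pulling electron density from C4 would lower it. It reasoned that two fluorines next to C4 would give the strongest pull, and that the difluoromethyl member should have the lowest barrier. The forecaster judged that the two oxygens of the 1,3-dioxolan-2-yl group would pull less strongly than two fluorines, and that this member should come second. The acetoxymethyl member was expected third, with one ester oxygen counting for less than two. The forecaster reasoned that the two hydrocarbon groups would donate electron density and would raise the barrier. It thought that the cyclobutyl ring would be a marginally weaker donor than a propyl chain, and that the propyl member should have the highest barrier of all.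

The barriers come next, and unless something else is named, barriers are counted from the separated molecules and given in electronic energy, in the gas phase, at ωB97M-V/def2-TZVP//B3LYP-D3(BJ)/def2-SVP. The members are compared by their exo transition states, and the endo ones are left out. The blind forecast that the barriers would rise in the order the difluoromethyl member, the 1,3-dioxolan-2-yl member, the acetoxymethyl member, the cyclobutyl member and the propyl member does not hold: in rising order of the barrier in electronic energy above the separated molecules at ωB97M-V/def2-TZVP//B3LYP-D3(BJ)/def2-SVP in the gas phase: the 1,3-dioxolan-2-yl member, 20.5 kcal/mol; the difluoromethyl member, 22.9 kcal/mol; the acetoxymethyl member, 25.5 kcal/mol; the cyclobutyl member, 27.1 kcal/mol; the propyl member, 29.0 kcal/mol. Between the members this amounts to a range of 8.5 kcal/mol between the lowest and the highest value of the barrier in electronic energy above the separated molecules at ωB97M-V/def2-TZVP//B3LYP-D3(BJ)/def2-SVP in the gas phase in the series.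

Now the reaction energies of the ring closure. In rising order of the reaction energy in electronic energy between the separate, relaxed molecules of the two sides at ωB97M-V/def2-TZVP//B3LYP-D3(BJ)/def2-SVP in the gas phase: the 1,3-dioxolan-2-yl member, -30.7 kcal/mol, and the difluoromethyl member, -30.6 kcal/mol, about the same; the acetoxymethyl member, -27.5 kcal/mol, and the cyclobutyl member, -26.8 kcal/mol, about the same; the propyl member, -24.9 kcal/mol. Does the reaction energy go along with the barrier here?

Among the five members, in every pair that differs in both, the lower barrier in electronic energy above the separated molecules at ωB97M-V/def2-TZVP//B3LYP-D3(BJ)/def2-SVP in the gas phase goes with the lower reaction energy between the separate, relaxed molecules of the two sides; in two further pairs the barrier differs though the reaction energy does not.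

The next quantity is the length of the two forming bonds at the saddle point. The optimised geometries give lengths of 2.09 Å for C1-C4 and 1.96 Å for C9-O8 at the transition state of the 1,3-dioxolan-2-yl member, and next to them stand lengths of 2.12 Å for C1-C4 and 1.92 Å for C9-O8 at the transition state of the cyclobutyl member. The other three members have lengths of 2.09 Å for C1-C4 and 1.95 Å for C9-O8 at the transition state of the acetoxymethyl member, lengths of 2.15 Å for C1-C4 and 1.97 Å for C9-O8 at the transition state of the difluoromethyl member and lengths of 2.14 Å for C1-C4 and 1.92 Å for C9-O8 at the transition state of the propyl member.

Bond orders come in at this point: bond orders are Wiberg bond orders in the IAO basis, at B3LYP-D3(BJ)/def2-SVP. For the dioxolane ring on C4, C1-C4 has covered 45% of the way to its product bond order at the transition state of the 1,3-dioxolan-2-yl member, and C9-O8 has covered 40% of the way to its product bond order. With the ester oxygen in place, C1-C4 has covered 47% of the way to its product bond order at the transition state of the acetoxymethyl member, and C9-O8 has covered 43% of the way to its product bond order. With the two fluorines, C1-C4 has covered 42% of the way to its product bond order at the transition state of the difluoromethyl member, and C9-O8 has covered 41% of the way to its product bond order. In the first of the hydrocarbon groups, C1-C4 has covered 44% of the way to its product bond order at the transition state of the cyclobutyl member, and C9-O8 has covered 44% of the way to its product bond order. At the transition state of the cyclobutyl member, C1-C4 and C9-O8 are about equally far along. For the propyl chain, C1-C4 has covered 42% of the way to its product bond order at the transition state of the propyl member, and C9-O8 has covered 43% of the way to its product bond order. C9-O8 and C1-C4 are about equally far along at the transition state of the propyl member. The transition state is central in all five members.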